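`C[C:3]1=[C:9](F)[CH2:7][N:1]=[N:4][CH2:2]1>>C[C:3]([C:9](F)=[CH2:7])=[CH2:2].[N:1]#[N:4]`

`C[C:3]1=[C:9](c2ccncc2)[CH2:7][N:1]=[N:4][CH2:2]1>>C[C:3]([C:9](c1ccncc1)=[CH2:7])=[CH2:2].[N:1]#[N:4]`

Each of the two reactions drawn here, read from left to right, is a retro-Diels-Alder loss of dinitrogen from a 3,6-dihydropyridazine to a diene.

Both reactions start from the same ring skeleton: six-membered, with two adjacent nitrogen atoms, a carbon-carbon double bond and a methyl group. In the labelled drawing the ring runs C3, C9, C7, N1, N4, C2 and closes back on C3. The methyl group stands on C3, C9 is doubly bonded to C3, N1 is doubly bonded to N4, and C7 and C2 are the two methylene carbons. In the fluoro member and the 4-pyridyl member alike, two bonds break, C7-N1 and C2-N4, and no bond forms between atoms that were apart. In the drawing, C7-C9 rises to a double bond, C3-C2 rises to a double bond, N1-N4 rises to a triple bond, and C9-C3 drops to a single bond. The one group that differs stands on C9: a fluorine atom in the fluoro member, and in the 4-pyridyl member a pyridine ring joined through the carbon opposite its nitrogen. C9 is no end of a breaking bond; it sits next to C7, which loses its bond to N1, and both of its ring bonds change their drawn order. Each reaction gives a diene with C2 and C7 as its methylene ends and the group still on C9, along with dinitrogen from N1 and N4.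

Gaps of 1.0 kcal/mol or less are left uncalled; both kinds of energy rest on the geometries computed at B3LYP-D3(BJ)/def2-SVP, and the harmonic frequencies are computed there too; a barrier means, for both members, the height above the reactant at its lowest located minimum; every barrier below is computed at B3LYP-D3(BJ)/def2-SVP in the gas phase; for the free energies every molecule counts as an ideal gas at 1 atm and 298.15 K.

The barriers in electronic energy are 10.7 kcal/mol for the fluoro member and 11.5 kcal/mol for the 4-pyridyl member; with 0.8 kcal/mol between the two, the barriers are too close to call.

In free energy the barrier is 8.1 kcal/mol for the fluoro member and 9.6 kcal/mol for the 4-pyridyl member: the two lie 1.5 kcal/mol apart, and the fluoro member has the lower barrier.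

Going from electronic energy to free energy, the barrier of the fluoro member moves by -2.6 kcal/mol, that of the 4-pyridyl member by -1.9 kcal/mol; the gap, the 4-pyridyl member's barrier less the fluoro member's, goes from +0.8 kcal/mol to +1.5 kcal/mol: a move of 0.7 kcal/mol.

Among 315 counted pairs that 253 reactions of the class form, the sizes of the moves have these medians: 1.8 kcal/mol for a barrier, 0.4 kcal/mol for a gap; for eight of ten gaps the move is 0.7 kcal/mol or less; 144 of the pairs have a gap that is called in electronic energy: in free energy the order is kept in 120 of these, turned round in none and too close to call in 24; the count holds this pair too.

With a further pair of the class in view, the estimate of the gap in free energy is the gap in electronic energy, to within 0.7 kcal/mol in eight cases of ten; the barriers themselves move at least twice as far: 1.8 kcal/mol in the median against 0.4 kcal/mol; these numbers leave aside how near the harmonic treatment comes to the truth.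

For this pair the gap's move is 0.7 kcal/mol: within the 0.7 kcal/mol of eight in ten; too close to call in electronic energy, the pair's order is called in free energy: the fluoro member has the lower barrier.

How often such an estimate holds was counted on some computed cases of the class; for further cases it may hold less often.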